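Look at `CC(=O)/[CH:8]=[CH:5]/[CH:9]=[CH2:4].COC(=O)[CH:7]=[O:3]>>COC(=O)[C@@H:7]1[CH2:4][CH:9]=[CH:5][C@@H:8](C(C)=O)[O:3]1`: which bonds have to be made, and which broken? As drawn, from left to right, this step is a hetero-Diels-Alder reaction of a diene with a heterodienophile. You have to make C4-C7 and C8-O3: C4-C7 forms and C8-O3 forms. And what has to break? C4-C9 drops to a single bond, C5-C8 drops to a single bond and C7-O3 drops to a single bond, while C9-C5 rises to a double bond. What are these atoms in the two molecules? The diene is an open chain of four carbons, running C4, C9, C5, C8. C4 is a methylene end, and C8 carries a hydrogen and an acetyl group. The heterodienophile is an aldehyde: C7 carries a hydrogen and a methoxycarbonyl group, and O3 is its oxygen. What do you get? The product has a new six-membered ring that holds O3 as its one oxygen. C7 now bears O3, C4, its hydrogen and the methoxycarbonyl group, and C8 bears O3, C5, its hydrogen and the acetyl group. At the saddle point the reacting atoms form a ring of six atoms, and the shape is exo, with the methoxycarbonyl group as the reference group. B3LYP-D3(BJ)/def2-SVP for energies, geometries and harmonic frequencies alike, ideal gases at 298.15 K and 1 atm each; in this class two molecules meet at the saddle point, and barriers count from the separated molecules. Three terms lead from the electronic barrier to the free energy of activation: zero-point energy, thermal enthalpy, and minus the temperature times the entropy, each as a change. For this step the calculation gives 15.3 kcal/mol in electronic energy and 30.7 kcal/mol in free energy: its correction is +15.4 kcal/mol. At the saddle point the two partners travel and tumble as one body; the free motion that is lost shows in the entropy term, +14.4 kcal/mol by itself. 630 steps counted for the class: a median correction of +15.1 kcal/mol, four in five between +14.2 kcal/mol and +15.9 kcal/mol; this step's correction lies inside that range. Adding 15.1 kcal/mol to the electronic barrier of each of these steps gave the one in free energy to within 0.9 kcal/mol in at least four cases in five: the margin to keep. Here: 30.4 kcal/mol by the sum, 30.7 kcal/mol by the calculation: 0.3 kcal/mol apart, inside the margin.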